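`Fc1ccc([N:9]=[N+:4]=[N-:5])cc1.C[C:8]#[C:7]Br>>C[c:8]1[n:9](-c2ccc(F)cc2)[n:4][n:5][c:7]1Br`

`CC(C)(C)[N:9]=[N+:4]=[N-:5].C[C:8]#[C:7]Br>>CC(C)(C)[n:9]1[n:4][n:5][c:7](Br)[c:8]1C`

Read from left to right, both reactions drawn here are of one class: each is a 1,3-dipolar cycloaddition of an azide to an alkyne.

Same in both: the alkyne partner and the azide unit. The alkyne is a three-carbon molecule with a methyl group on C8, a triple bond between C8 and C7, and a bromine on C7. The azide is a chain of three nitrogens: N4 in the middle, formally positive, N5 at the open end, formally negative, and N9 carrying the substituent. Two bonds form in each reaction: N9-C8 and N5-C7. Nothing is drawn as breaking; the nitrogen chain and the two alkyne carbons stay connected and close up into a single ring. The methyl-bearing carbon ends up on the substituted nitrogen, and the bromine-bearing carbon on the open end of the azide.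

The changed group sits on N9, directly on an atom that takes a new bond. In the 4-fluorophenyl member that group is a benzene ring joined to N9 through one ring carbon, with a fluorine on the carbon opposite. In the tert-butyl member it is a carbon joined to N9 and bearing three methyl groups. Each product is a five-membered triazole ring, in the order N9, N4, N5, C7, C8, with bromine on C7, methyl on C8 and the changed group on N9.

No lower barrier is named where the two lie within 1.0 kcal/mol; one set of geometries, from B3LYP-D3(BJ)/def2-SVP, serves both levels; both members' barriers are counted from the separated molecules; the barriers are given in electronic energy, in the gas phase.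

At B3LYP-D3(BJ)/def2-SVP the barrier is 16.1 kcal/mol for the 4-fluorophenyl member and 17.6 kcal/mol for the tert-butyl member; between the two lies a gap of 1.5 kcal/mol, the 4-fluorophenyl member being the lower.

The 4-fluorophenyl member's barrier stands at 21.3 kcal/mol and the tert-butyl member's at 22.8 kcal/mol at ωB97M-V/def2-TZVP: the two lie 1.5 kcal/mol apart, and the 4-fluorophenyl member has the lower barrier.

Between B3LYP-D3(BJ)/def2-SVP and ωB97M-V/def2-TZVP the two barriers move by +5.2 kcal/mol (the 4-fluorophenyl member) and +5.2 kcal/mol (the tert-butyl member); the gap, the tert-butyl member's barrier less the 4-fluorophenyl member's, stays at +1.5 kcal/mol: unchanged to the tenth.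

Across 420 counted pairs of 327 reactions in this class, a barrier's move has a median size of 6.0 kcal/mol, a gap's move one of 0.4 kcal/mol, and eight of ten gaps move by no more than 0.7 kcal/mol; among the 226 pairs with a called gap at B3LYP-D3(BJ)/def2-SVP the order is the same at ωB97M-V/def2-TZVP for 192, the other way round for 1 and too close to call for 33; the count takes in this pair too.

For a further pair of this class, what the gap is at B3LYP-D3(BJ)/def2-SVP serves as the estimate at ωB97M-V/def2-TZVP, and eight of ten stay within 0.7 kcal/mol of that; the barriers themselves move at least twice as far: 6.0 kcal/mol in the median against 0.4 kcal/mol; what is counted is what the change of level does to a pair's gap, not the error of either level.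

Worked on this pair: a move of 0.0 kcal/mol, within the allowance of 0.7 kcal/mol; the order of the two holds, with the 4-fluorophenyl member the lower at B3LYP-D3(BJ)/def2-SVP as at ωB97M-V/def2-TZVP.

How often such an estimate holds was counted on some computed cases of the class; for further cases it may hold less often.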